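Here is the step on the board today, and read it slowly with me: `c1cccc(c1)/[CH:8]=[CH:1]/C(/C(CC(=O)OC(C)(C)C)=C(/C=C/c1ccccc1)O)=O.[CH:6]1[CH:7]=[CH:9]C[CH:4]=1>>C([C@H:1]1[C@H:8](c2ccccc2)[C@@H:4]2[CH:6]=[CH:7][C@H:9]1C2)(/C(=C(O)/C=C/c1ccccc1)CC(OC(C)(C)C)=O)=O`

The forecaster's first thought on seeing these structures was that the cyclopentadiene would be the diene and the alkene C1-C8 of the substrate the dienophile. The forecaster had the drawings, the bonds that change, the method and what was asked, and no number. You can read the same drawing yourself. C1 stands next to a carbonyl group, and C8 carries a phenyl ring. C4 and C9 are the two ends of the diene unit. Across the arrow, C8-C4 and C1-C9 form as new bonds. C1-C8, C4-C6 and C7-C9 each drop to a single bond, and C6-C7 becomes double.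

What should the two new bonds look like at the saddle point? The forecaster reasoned that the enol hydroxyl beside the carbonyl would make that carbonyl a stronger acceptor. It reasoned that the largest coefficient of the lowest empty orbital should therefore lie on C8. The forecaster expected C8-C4 to be the shorter forming bond, with charge flowing from the diene into the keto-enol unit. C1-C9 should then be noticeably longer at the transition state. To the forecaster, the phenyl group on C8 would pull the other way. The forecaster argued that losing its conjugation should temper the gap between the two bonds and keep C8-C4 fairly long for the shorter bond.

And the barrier, how high should that be? The forecaster judged cyclopentadiene a very reactive, pre-bent diene and expected the activated carbonyl to help further. The forecaster argued that the two substituents on the alkene would work against the reaction, and it thought that partial loss of phenyl conjugation would work the same way. The forecaster thought that contact between the partners should be partly lost at the transition state, which should raise the barrier further. The forecaster concluded that these effects would balance at one value.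

Now to the calculation, one item after the other. The drawing shows a Diels-Alder reaction. A neural network potential named OrbMol v2 produced coordinates and energies. The potential approximates ωB97M-V/def2-TZVPD. Energies and geometries both carry a correction from a small network taught on related steps at the potential's target DFT level. Barriers count from the partners' complex, in gas-phase electronic energy.

So how high is the climb? The computation yields a 23.3 kcal/mol barrier. The blind forecast of 18.0 kcal/mol for the barrier turned out 5.3 kcal/mol too low. And what of the product side? Next comes an energy of reaction of -24.1 kcal/mol, from one end of the path to the other. Only one starting conformer and arrangement of the partners was followed.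

Now look closely at the transition state. GFN2-xTB yielded both the charges and the Wiberg bond orders. How far have the new bonds come? The saddle point has C8-C4 with a bond order of 0.34 in the transition state and C1-C9 with a bond order of 0.30. What of the bonds inside each partner? In the substrate you find C1-C8 with a bond order of 1.42. The cyclopentadiene contributes C4-C6 with a bond order of 1.44, C6-C7 with a bond order of 1.40 and C7-C9 with a bond order of 1.47.

Lengths are the remaining item. Take the new bond at C8: the optimised structures show a C8-C4 length of 1.57 Å at the path's end and a C8-C4 distance of 2.15 Å in the transition state. The guess of 2.10 Å for C8-C4 ended up 0.05 Å too short. What about the new bond at C1? Here the structures show C1-C9 measuring 1.56 Å at the product end and a C1-C9 distance of 2.23 Å in the transition structure. The guess of 2.50 Å for C1-C9 turned out 0.27 Å too long. The carbonyl group on the alkene lies away from the diene (exo), and the other approach is not told here.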